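In `c1ccc([C:2]#[N+:7][S-:5])cc1.c1ccc(C[C:6]#[CH:3])nc1>>c1ccc(-[c:2]2[n:7][s:5][cH:3][c:6]2Cc2ccccn2)cc1` the reacting atoms of the 2-pyridyl member carry a phenyl ring on C2, a hydrogen on C3 and a methylene on C6, and that methylene bears the 2-pyridyl ring. In `c1ccc([C:2]#[N+:7][S-:5])cc1.COC(=O)CC[C:6]#[CH:3]>>COC(=O)CC[c:6]1[c:2](-c2ccccc2)[n:7][s:5][cH:3]1` the same nitrile sulfide, `[S-:5][N+:7]#[C:2]c1ccccc1`, meets an alkyne whose methylene on C6 bears a (methoxycarbonyl)methyl group instead. In both members C2-C6 and S5-C3 form, and a five-membered ring closes. The one change stands further off than any reacting atom, beyond the methylene attached to C6.

The forecaster reasoned that this saturated methylene would keep either group out of conjugation with the alkyne. It expected each group to exert only a mild inductive pull on the triple bond. It reasoned that the polarization of the alkyne and the energy match with the dipole should be almost the same in the two members. The forecaster pictured a weak contact of the dipole's sulfur with the pyridine nitrogen in one member and with the ester oxygens in the other. It expected these contacts to nearly cancel. It concluded that the two barriers would come out about the same, and it guessed a figure for the gap between them.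

Unless something else is named, an energy here is an electronic energy at ωB97M-V/def2-TZVP on geometries from B3LYP-D3(BJ)/def2-SVP in the gas phase and a barrier is counted from the separated molecules. The blind forecast that the two barriers would come out about the same does not hold: the barrier in electronic energy above the separated molecules at ωB97M-V/def2-TZVP//B3LYP-D3(BJ)/def2-SVP in the gas phase for the (methoxycarbonyl)methyl member, 11.5 kcal/mol, is higher than that for the 2-pyridyl member, 9.4 kcal/mol. On the size of the gap, the blind forecast of 0.5 kcal/mol for the gap between the two barriers in electronic energy above the separated molecules at ωB97M-V/def2-TZVP//B3LYP-D3(BJ)/def2-SVP in the gas phase came out 1.6 kcal/mol too small. With the ester chain exchanged for the pyridyl chain, the barrier in electronic energy above the separated molecules at ωB97M-V/def2-TZVP//B3LYP-D3(BJ)/def2-SVP in the gas phase of the 2-pyridyl member lies 2.1 kcal/mol below that of the (methoxycarbonyl)methyl member.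

The transition states come next. The varied group stands on the methylene attached to C6. The bond to ask about next is C2-C6, then S5-C3. The bond orders are of Wiberg's kind, in the IAO basis, at B3LYP-D3(BJ)/def2-SVP. In the optimised structures, the two members are about the same in the C2-C6 distance, the S5-C3 distance, the share of its change in bond order that C2-C6 has made and the share of its change in bond order that S5-C3 has made, all at the transition state. For the two new bonds, at the transition state of the 2-pyridyl member, S5-C3 and C2-C6 are about equally far along, and at the transition state of the (methoxycarbonyl)methyl member, S5-C3 and C2-C6 are about equally far along. Along the path, the transition state is early in both members. At the product end, the reaction energy in electronic energy between the separate, relaxed molecules of the two sides at ωB97M-V/def2-TZVP//B3LYP-D3(BJ)/def2-SVP in the gas phase for the (methoxycarbonyl)methyl member, -84.6 kcal/mol, and that for the 2-pyridyl member, -85.4 kcal/mol, are about the same. For the method behind the geometries, the barrier in electronic energy above the separated molecules at B3LYP-D3(BJ)/def2-SVP in the gas phase for the (methoxycarbonyl)methyl member, 7.3 kcal/mol, is higher than that for the 2-pyridyl member, 5.2 kcal/mol.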